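`c1ccc([N+:1](=[CH2:9])[O-:2])cc1.O=C1OC[CH:5]=[CH:3]1>>O=C1OC[C@H:5]2[CH2:9][N:1](c3ccccc3)[O:2][C@@H:3]12`

`CC[N+:1](=[CH2:9])[O-:2].O=C1OC[CH:5]=[CH:3]1>>CC[N:1]1[CH2:9][C@H:5]2COC(=O)[C@H:3]2[O:2]1`

One class holds both reactions shown: taken from left to right as drawn, either one is a 1,3-dipolar cycloaddition of a nitrone to an alkene.

The single change: the group on N1 is a phenyl ring in the phenyl member, joined through a ring carbon, and an ethyl group in the ethyl member, joined through its methylene carbon. On the left-hand side of each reaction stand two separate molecules. One is the nitrone: N1 carries a formal positive charge, is double-bonded to the methylene carbon C9 and single-bonded to O2, which carries a formal negative charge. The other is a cyclic ester, a ring of five atoms with the double bond C5-C3; C3 is the alkene carbon bonded to the carbonyl carbon, and C5 is the one bonded to the ring's methylene carbon. On the right-hand side stands one molecule with no formal charges. For both members, two bonds are new in it: C9-C5 forms and O2-C3 forms. C9-N1 drops to a single bond, and C5-C3 drops to a single bond. No pair of atoms bonded on the left is parted on the right. N1, C9, C5, C3 and O2 make a new ring of five atoms, which shares C5-C3 with the ester ring. The changed group sits on N1 on both sides: on an atom whose bonds change, and next to C9 and O2. On the right-hand side, N1 is a ring atom, and the group is its one bond outside that ring.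

Lower means further towards the negative; at 1.0 kcal/mol or less apart, two reaction energies are too close to call; the structures of reactants and products were optimised once, at B3LYP-D3(BJ)/def2-SVP, and their harmonic frequencies come from that level too; the reaction energies compared come from the single level B3LYP-D3(BJ)/def2-SVP, for the gas phase; a reaction energy is, for both members, the difference between the separate, relaxed molecules of the two sides, left-hand side subtracted from right-hand side; free energy is meant at 298.15 K, with each molecule as an ideal gas at 1 atm; both reactions join two molecules into one; the entropy lost with the free motion of two molecules enters only the free energy, with a plus sign.

In electronic energy the reaction energy of the phenyl member is -31.8 kcal/mol and that of the ethyl member -26.6 kcal/mol: the phenyl member is lower in reaction energy by 5.2 kcal/mol.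

The phenyl member has a reaction energy of -13.9 kcal/mol in free energy, the ethyl member one of -9.8 kcal/mol; the two differ by 4.1 kcal/mol, with the phenyl member the lower.

The difference, the ethyl member's reaction energy less the phenyl member's, is what a formal exchange would cost or give: the ethyl member's reaction forwards together with the phenyl member's backwards.

Between electronic energy and free energy the shifts in reaction energy are +17.9 kcal/mol for the phenyl member, +16.8 kcal/mol for the ethyl member; the difference was +5.2 kcal/mol and becomes +4.1 kcal/mol: a change of 1.1 kcal/mol.

For this class the count runs over 542 pairs, which draw on 654 reactions: a pair's difference changes by a median of 0.5 kcal/mol, against 17.4 kcal/mol for a reaction energy alone, both as sizes; in eight pairs out of ten the change is 1.0 kcal/mol or less; for the 389 pairs that can be ranked in electronic energy, the ranking in free energy is the same in 361, reversed in none and too close to call in 28; this pair was itself counted for the class.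

Given a further pair from this class, carry the difference in electronic energy over unchanged; eight times out of ten the difference in free energy lies within 1.0 kcal/mol of that; the ranking is kept in 361 of 389 ranked pairs; a difference changes by 0.5 kcal/mol in the median, a reaction energy on its own shifts by 17.4 kcal/mol: at least twice as much; whether the harmonic treatment is right in itself, these counts do not say.

Carried over unchanged, this pair's difference would be off by 1.1 kcal/mol, outside the 1.0 kcal/mol allowed; the phenyl member stays the lower member, in electronic energy and in free energy.

How often such an estimate holds was counted on some computed cases of the class; for further cases it may hold less often.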